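I begin where the forecaster began, with the drawing alone: `c1(cc[c:2]2c([c:7](/N=N/c3c(cc(S(O)(=O)=O)c4c3cccc4)O)[c:10]([O:9][C:3](C)(C)[CH:5]=[CH2:12])[cH:8][cH:4]2)c1)OC>>c12c(c(/N=N/[C:7]3=c4[c:2](=[CH:4][C@@H:8]([CH2:12][CH:5]=[C:3](C)C)[C:10]3=[O:9])ccc(c4)OC)c(O)cc1S(=O)(O)=O)cccc2`. The reaction is the Claisen rearrangement of an allyl aryl ether. The forecaster reasoned that the chain had to migrate toward C8 since the azo group occupied C7.

I check the drawing myself. O9 joins C10 to C3. C3 carries two methyl groups and a vinyl group. C5 is the inner carbon of that vinyl group, and C12 is its terminal carbon. C7 and C8 are the ring neighbours of C10. C12-C8 forms. C3-O9 breaks. O9-C10 turns into a double bond. C5-C3 becomes double. C12-C5 falls to a single bond. So one bond forms, one bond breaks, and the product has a ketone at C10.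

Back to the forecaster. The forecaster judged this direction the less favourable one. It reasoned that the C10-C8 side had less double-bond character than the bond to the other ortho position. It thought that a ketone formed here would disrupt the rings more. The forecaster expected an uphill step with a late transition state and an increased barrier.

Then it argued the other way. The two methyl groups on C3 should weaken the carbon-oxygen bond. They should also stabilise developing positive character at C3. Bond breaking should then run ahead of bond making, and the barrier should fall. The forecaster assumed a simple allyl aryl ether as its reference barrier. It reasoned that the methyl groups would take more off that barrier than the position at C8 would put back.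

For the geometry it expected the tertiary carbon-oxygen bond to be strongly stretched. It expected the forming bond to be somewhat shorter than usual for a dissociative case, since an uphill step should push the transition state later.

That is the forecast. I leave it there and turn to the calculation.

I need energies now. Gas-phase electronic energy is meant, measured from the minimum on the reactant side, except where stated. The coordinates and energies stem from OrbMol v2, which is a neural network potential.

I take the two energies one at a time. In the calculation, the step comes with a reaction energy that comes to 16.8 kcal/mol between the two end minima. The computed step carries a 34.5 kcal/mol barrier. The blind guess of 33.0 kcal/mol for the barrier was 1.5 kcal/mol too low. A single starting conformer underlies the barrier.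

Now the bonds in the one picture of the saddle point. Wiberg bond orders are those of GFN2-xTB. I begin with the two bonds drawn as forming and breaking. The saddle point has a C12-C8 bond order of 0.32 in the transition structure and a C3-O9 bond order of 0.17. Next I look around the oxygen and its ring carbon. The optimised structure has an O9-C10 bond order of 1.49 and a C10-C7 bond order of 1.16. I move to the chain. Here I find a C5-C3 bond order of 1.45 and a C12-C5 bond order of 1.45. The ring remains. It shows a C8-C4 bond order of 1.37 and a C4-C2 bond order of 1.37.

Two distances remain. I commit to them one by one. C12-C8 is the forming bond. The product has C12-C8 of length 1.58 Å at the product end. The saddle point has a C12-C8 separation of 2.18 Å at the saddle. The guess of 2.30 Å for C12-C8 was 0.12 Å too long.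

C3-O9 is the breaking bond. The reactant has C3-O9 of length 1.46 Å at the reactant end of the path. The saddle point has C3-O9 measuring 2.29 Å in the transition state. The forecast of 2.35 Å for C3-O9 lay 0.06 Å too long. The potential aims to copy ωB97M-V in def2-TZVPD. The energy of the saddle point was lowered by three tenths of a kcal/mol, a shift fitted to DFT on related steps.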